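`CO[B:3](OC)[CH2:8]/[CH:9]=[CH:2]/c1cccc(F)c1`

Bonds to account for: B3-C2 has to be made and B3-C8 has to be broken, in `CO[B:3](OC)[CH2:8]/[CH:9]=[CH:2]/c1cccc(F)c1>>CO[B:3](OC)[C@@H:2](c1cccc(F)c1)[CH:9]=[CH2:8]`. As drawn, from left to right, this step is a 1,3-borotropic shift of an allylboron compound.

Start with the reactant. B3 is a three-coordinate boron atom carrying two methoxy groups and one carbon, C8. C8 is a methylene carbon, bonded to B3 and to C9. C9 bears one hydrogen and is double-bonded to C2. C2 bears one hydrogen and an aryl ring, a six-membered benzene ring with a fluorine meta to the point of attachment. The double bond is drawn trans, with C8 and the aryl ring on opposite sides of C9-C2, and the reactant has no stereocentre as drawn.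

Now the changes. The boron atom has to move from C8 to C2, the other end of the three-carbon chain. The new bond B3-C2 forms and B3-C8 breaks. In the same step, C9-C2 drops to a single bond and C8-C9 rises to a double bond. The methoxy groups, the aryl ring and the fluorine keep all their bonds.

What is new in the product: C2 now bears B3, its hydrogen, the aryl ring and C9. Those are four different groups, which makes C2 a stereocentre, drawn as one configuration. C8 is now a terminal methylene, double-bonded to C9, and the two together form a vinyl group on C2.

Both barriers are electronic energies in the gas phase, counted from the reactant at its lowest located minimum, on geometries from B3LYP-D3(BJ)/def2-SVP. This step's barrier is 42.8 kcal/mol at B3LYP-D3(BJ)/def2-SVP and 44.9 kcal/mol at B3LYP-D3(BJ)/def2-TZVP: it moves by +2.1 kcal/mol. Eight of ten of the 47 steps of its class computed alike show a move between +1.4 kcal/mol and +2.6 kcal/mol, with a median of +2.2 kcal/mol: this step lies inside that span. For a next step of this class computed alike: add the class's median to the barrier at B3LYP-D3(BJ)/def2-SVP and allow for 0.8 kcal/mol: so near the sum came to the barrier at B3LYP-D3(BJ)/def2-TZVP in eight of ten or more of these steps. For this step the sum is 45.0 kcal/mol and the barrier at B3LYP-D3(BJ)/def2-TZVP 44.9 kcal/mol: 0.1 kcal/mol apart, within the allowance.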